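A: Look at `O=C(C(F)(F)F)[C:5](/[CH:3]=[CH:7]\[CH:4]=[CH2:9])=[CH2:8]`. The chain runs C8, C5, C3, C7, C4, C9, with three double bonds as drawn. C5 carries the trifluoroacetyl group; C8 and C9 are the two methylene ends. The middle double bond, C7-C3, is drawn cis.

B: And the product?

A: `O=C(C(F)(F)F)[C:5]1=[CH:3][CH:7]=[CH:4][CH2:9][CH2:8]1`, a six-membered ring. C9-C8 forms. C4-C7 rises to a double bond, and C3-C5 rises to a double bond. C9-C4 drops to a single bond, C7-C3 drops to a single bond, and C5-C8 drops to a single bond. The acyl group stays on C5, which has three neighbours on both sides of the arrow.

B: What would one say from the drawings alone?

A: A forecaster who saw only the structures reasoned that the ends could meet without any prior isomerisation, since the middle double bond is already cis. With one bond made and none broken, it expected a single pericyclic event and no intermediate. On the height, the forecaster thought that the carbonyl would be conjugated with a double bond at C5 on both sides, so that the group should matter little that way. It reasoned that the acyl group's pull on the triene should take something off the barrier, while the trifluoromethyl group near C8 should add something back. The barrier was therefore expected to be close to that of the unsubstituted triene. The forecaster pictured the new bond as midway between contact and single bond at the top, so that the transition state should be central.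

B: Then follow the path. I need the conventions.

A: For the energies, barriers are counted from the minimum at the reactant end of the path; unless something else is named they are given in electronic energy, in the gas phase, at B3LYP-D3(BJ)/def2-SVP. For the bonds, by bond order is meant the Wiberg bond order in the IAO basis, by charge the IAO charge.

B: Where do the two methylene ends stand at the start of the stretch?

A: In the calculation, at 2% of the stretch of the path in which the bonds change the electronic energy at B3LYP-D3(BJ)/def2-SVP in the gas phase is 5.6 kcal/mol above the minimum at the reactant end of the path, with C9-C8 at 2.85 Å (bond order 0.06).

B: Next I look at the same pair of atoms at the top of the profile. Where is that?

A: The transition state lies at 50% of the stretch of the path in which the bonds change. The computed path has it that at 50% of the stretch of the path in which the bonds change the electronic energy at B3LYP-D3(BJ)/def2-SVP in the gas phase is 15.9 kcal/mol above the minimum at the reactant end of the path, with C9-C8 at 2.28 Å (bond order 0.39).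

B: How does that place the saddle point among the bond changes?

A: On its position: the blind forecast that the transition state would be central does not hold: judged by how far the bond changes have come, the transition state is early.

B: Is there any second episode on the way to the ring?

A: The forecast that the path would run in one stage holds: the path has a single stage.

B: Now the height, stated once as a barrier.

A: The optimised saddle point corresponds to a 15.9 kcal/mol barrier in electronic energy above the minimum at the reactant end of the path at B3LYP-D3(BJ)/def2-SVP in the gas phase. Single points on the same geometries give a 20.4 kcal/mol barrier in electronic energy above the minimum at the reactant end of the path at ωB97M-V/def2-TZVP//B3LYP-D3(BJ)/def2-SVP in the gas phase.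

B: And the number from the drawings?

A: As for the height, the blind forecast of 29.0 kcal/mol for the barrier in electronic energy above the minimum at the reactant end of the path at B3LYP-D3(BJ)/def2-SVP in the gas phase lies 13.1 kcal/mol over the calculated value.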